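Which bonds change in `O=[C:1]=[CH:4]Cl.CC[C:9](C)=[C:2]=O>>CC[C@@:9]1(C)[C:1](=O)[C@H:4](Cl)[C:2]1=O`, and how high is the barrier of this step?

Two bonds have to be made, C4-C2 and C1-C9; in addition, C4-C1 drops to a single bond, and C9-C2 drops to a single bond. The step drawn here, read from left to right, is a [2+2] cycloaddition of two ketenes to a cyclobutane-1,3-dione.

Take the two molecules one at a time. On the left stands chloroketene, `O=[C:1]=[CH:4]Cl`, a chain of oxygen, C1 and C4, with C1 doubly bonded to both of its neighbours. C4 is the end carbon of that chain, and it bears one hydrogen and one chlorine. Beside it stands ethylmethylketene, `CC[C:9](C)=[C:2]=O`, a chain of oxygen, C2 and C9. Here C2 is doubly bonded to its oxygen and to C9, and C9 bears an ethyl group and a methyl group.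

Each new bond links the end carbon of one ketene to the central carbon of the other: C4, with its chlorine, is joined to C2, and C9, with its two alkyl groups, is joined to C1. The carbon-oxygen double bonds at C1 and C2 stay as drawn, and the two molecules add with nothing lost.

The product, `CC[C@:9]1(C)[C:2](=O)[C@@H:4](Cl)[C:1]1=O`, has a new four-membered ring that runs C1, C4, C2, C9, with the two carbonyl groups at C1 and C2 across the ring from each other. C4 now bears four single bonds, to C1, C2, hydrogen and chlorine, and C9 bears four, to C1, C2 and its two alkyl groups. The structure as drawn gives both C4 and C9 a defined configuration.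

Counted from the separated molecules: electronic energies, gas phase, geometries from B3LYP-D3(BJ)/def2-SVP throughout. +3.1 kcal/mol: by so much this step's barrier moves from B3LYP-D3(BJ)/def2-SVP, 17.9 kcal/mol, to B3LYP-D3(BJ)/def2-TZVP, 21.0 kcal/mol. The class's own record, 99 steps computed alike: a median move of +3.0 kcal/mol, eight of ten from +1.7 kcal/mol to +4.0 kcal/mol: this step lies inside that span. For a next step of this class computed alike: add the class's median to the barrier at B3LYP-D3(BJ)/def2-SVP and allow for 1.3 kcal/mol: in eight of ten or more of these steps the sum lay that near the barrier at B3LYP-D3(BJ)/def2-TZVP. On this step itself 17.9 kcal/mol with the median added gives 20.9 kcal/mol, 0.1 kcal/mol from the 21.0 kcal/mol at B3LYP-D3(BJ)/def2-TZVP: within that allowance; without the median added the miss is 3.1 kcal/mol; this step is itself among the 99 steps counted.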